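In `[H]/N=[C:4](/C)[N:5](C)N/[CH:2]=[CH:1]/N>>[H]/N=[C:4](/C)[CH:1](N)[CH:2]1N[N:5]1C` the bonds that change carry these labels: C4-C1 forms, N5-C2 forms, and N5-C4 breaks. Then C2-C1 drops to a single bond. Read from the drawn structures, C4 starts on N5 and ends on C1, keeping its methyl group and its doubly bonded nitrogen. C1 keeps its amino group. C2, N5 and the nitrogen between them close a three-membered ring, so the product holds that ring, with the methyl group of N5 still in place.

What has to be known before any energy can be trusted? To begin with, where the structures come from. The saddle point and the minima on both sides were optimised at B3LYP-D3(BJ)/def2-SVP in gas phase. At the saddle point the reacting atoms form a ring of four atoms. Every other level named here is a single point on those optimised structures.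

Three questions stay open. How high is this saddle point above the reactant end? What separates the two end minima in energy? And how far do those two numbers differ from level to level?

Throughout, energies are given in electronic energy at B3LYP-D3(BJ)/def2-SVP in the gas phase, unless something else is named, and a barrier is counted from the minimum at the reactant end of the path. For the height of the saddle point, the calculation gives a barrier in electronic energy above the minimum at the reactant end of the path at B3LYP-D3(BJ)/def2-SVP in the gas phase that comes to 84.2 kcal/mol. Beside that stands a 16.9 kcal/mol reaction energy in electronic energy between the minima at the two ends of the path at B3LYP-D3(BJ)/def2-SVP in the gas phase.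

Does that barrier belong to one level alone? A sceptic starts with a single point that brings a barrier in electronic energy above the minimum at the reactant end of the path at B3LYP/def2-SVP//B3LYP-D3(BJ)/def2-SVP in the gas phase that comes to 86.6 kcal/mol. Next to it comes a 17.2 kcal/mol reaction energy in electronic energy between the minima at the two ends of the path at B3LYP/def2-SVP//B3LYP-D3(BJ)/def2-SVP in the gas phase. How large is the shift? Set against B3LYP-D3(BJ)/def2-SVP, B3LYP/def2-SVP//B3LYP-D3(BJ)/def2-SVP raises the barrier, counted from the minimum at the reactant end of the path, by 2.4 kcal/mol, both in electronic energy in the gas phase.

Two levels remain, both on another basis set, and each has to be read on its own. What does M06-2X/def2-TZVP give? Its single point yields a barrier in electronic energy above the minimum at the reactant end of the path at M06-2X/def2-TZVP//B3LYP-D3(BJ)/def2-SVP in the gas phase that comes to 81.7 kcal/mol. The two end minima are separated by a 10.0 kcal/mol reaction energy in electronic energy between the minima at the two ends of the path at M06-2X/def2-TZVP//B3LYP-D3(BJ)/def2-SVP in the gas phase. Again the shift has to be stated: set against B3LYP-D3(BJ)/def2-SVP, M06-2X/def2-TZVP//B3LYP-D3(BJ)/def2-SVP lowers the barrier, counted from the minimum at the reactant end of the path, by 2.5 kcal/mol, both in electronic energy in the gas phase.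

And ωB97M-V/def2-TZVP? Here the saddle point stands at a barrier in electronic energy above the minimum at the reactant end of the path at ωB97M-V/def2-TZVP//B3LYP-D3(BJ)/def2-SVP in the gas phase that comes to 81.5 kcal/mol. The end minima come with a 9.7 kcal/mol reaction energy in electronic energy between the minima at the two ends of the path at ωB97M-V/def2-TZVP//B3LYP-D3(BJ)/def2-SVP in the gas phase. One number is still wanted, the shift: set against B3LYP-D3(BJ)/def2-SVP, ωB97M-V/def2-TZVP//B3LYP-D3(BJ)/def2-SVP lowers the barrier, counted from the minimum at the reactant end of the path, by 2.7 kcal/mol, both in electronic energy in the gas phase.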